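Which bonds have to be made and broken in `CC(C)(C)O[C@H:2]1[CH:1]=[C:4](C)[O:3]1>>CC(C)(C)O/[CH:2]=[CH:1]/[C:4](C)=[O:3]`? O3-C2 breaks, C1-C2 rises to a double bond, O3-C4 rises to a double bond, and C4-C1 drops to a single bond. In the reactant, C2, C1, C4 and O3 make up a four-membered ring, with the tert-butoxy group on C2 and the methyl group on C4. In the product, the same atoms stand in an open chain.

The step drawn here, read from left to right, is a four-electron ring opening of a 2H-oxete.

A careful reader trusts no single figure and has two questions to ask. How high is the barrier on the way to the open chain, and how far does that figure differ from one level of theory to the next? The reaction energy calls for the same two questions. Where do the structures behind these figures come from? The saddle point and the minima on both sides were optimised at B3LYP-D3(BJ)/def2-SVP, and every other level here is a single point on those geometries. Unless something else is named, an energy here is an electronic energy at B3LYP-D3(BJ)/def2-SVP in the gas phase, and a barrier is counted from the reactant at its lowest located minimum.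

What does the geometry's own level give? The calculation places the step at a 10.2 kcal/mol barrier in electronic energy above the reactant at its lowest located minimum at B3LYP-D3(BJ)/def2-SVP in the gas phase. For the two sides there is a reaction energy of -30.3 kcal/mol in electronic energy between the separate, relaxed molecules of the two sides at B3LYP-D3(BJ)/def2-SVP in the gas phase.

What comes out at B3LYP/6-31G(d)? On those geometries the step comes to a 10.1 kcal/mol barrier in electronic energy above the reactant at its lowest located minimum at B3LYP/6-31G(d)//B3LYP-D3(BJ)/def2-SVP in the gas phase. For the two sides it gives a reaction energy of -30.0 kcal/mol in electronic energy between the separate, relaxed molecules of the two sides at B3LYP/6-31G(d)//B3LYP-D3(BJ)/def2-SVP in the gas phase. Going from B3LYP-D3(BJ)/def2-SVP to B3LYP/6-31G(d)//B3LYP-D3(BJ)/def2-SVP, in electronic energy in the gas phase, moves the barrier, counted from the reactant at its lowest located minimum, by 0.1 kcal/mol, which counts as about the same.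

Now the basis set changes: what does B3LYP-D3(BJ)/def2-TZVP say? Here, on those geometries, the step shows an 8.0 kcal/mol barrier in electronic energy above the reactant at its lowest located minimum at B3LYP-D3(BJ)/def2-TZVP//B3LYP-D3(BJ)/def2-SVP in the gas phase. On the same geometries the step carries a reaction energy of -31.1 kcal/mol in electronic energy between the separate, relaxed molecules of the two sides at B3LYP-D3(BJ)/def2-TZVP//B3LYP-D3(BJ)/def2-SVP in the gas phase. Going from B3LYP-D3(BJ)/def2-SVP to B3LYP-D3(BJ)/def2-TZVP//B3LYP-D3(BJ)/def2-SVP, in electronic energy in the gas phase, lowers the barrier, counted from the reactant at its lowest located minimum, by 2.2 kcal/mol.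

Another functional and another basis set come in with M06-2X/6-31G(d), so what has to be checked there? The saddle point stands at a 16.6 kcal/mol barrier in electronic energy above the reactant at its lowest located minimum at M06-2X/6-31G(d)//B3LYP-D3(BJ)/def2-SVP in the gas phase. The two sides show a reaction energy of -25.3 kcal/mol in electronic energy between the separate, relaxed molecules of the two sides at M06-2X/6-31G(d)//B3LYP-D3(BJ)/def2-SVP in the gas phase. Going from B3LYP-D3(BJ)/def2-SVP to M06-2X/6-31G(d)//B3LYP-D3(BJ)/def2-SVP, in electronic energy in the gas phase, raises the barrier, counted from the reactant at its lowest located minimum, by 6.5 kcal/mol.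

Two levels remain to be asked, and ωB97X-D/6-311+G(d,p) comes next. On the same geometries the step has a 12.1 kcal/mol barrier in electronic energy above the reactant at its lowest located minimum at ωB97X-D/6-311+G(d,p)//B3LYP-D3(BJ)/def2-SVP in the gas phase. The two sides stand at a reaction energy of -27.7 kcal/mol in electronic energy between the separate, relaxed molecules of the two sides at ωB97X-D/6-311+G(d,p)//B3LYP-D3(BJ)/def2-SVP in the gas phase. Going from B3LYP-D3(BJ)/def2-SVP to ωB97X-D/6-311+G(d,p)//B3LYP-D3(BJ)/def2-SVP, in electronic energy in the gas phase, raises the barrier, counted from the reactant at its lowest located minimum, by 1.9 kcal/mol.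

And what of ωB97M-V/def2-TZVP? The calculation here arrives at a 12.6 kcal/mol barrier in electronic energy above the reactant at its lowest located minimum at ωB97M-V/def2-TZVP//B3LYP-D3(BJ)/def2-SVP in the gas phase. For the two sides there is a reaction energy of -25.6 kcal/mol in electronic energy between the separate, relaxed molecules of the two sides at ωB97M-V/def2-TZVP//B3LYP-D3(BJ)/def2-SVP in the gas phase. Going from B3LYP-D3(BJ)/def2-SVP to ωB97M-V/def2-TZVP//B3LYP-D3(BJ)/def2-SVP, in electronic energy in the gas phase, raises the barrier, counted from the reactant at its lowest located minimum, by 2.4 kcal/mol.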